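Question: what does the step `[CH:9]#[N+:5][CH2-:1].COC(=O)OC[C:3]#[CH:6]>>COC(=O)OC[C:3]1=[CH:6][CH2:1][N:5]=[CH:9]1` do to its two molecules, and what can its numbers tell us about a further step of its class? In `[CH:9]#[N+:5][CH2-:1]`, C9 bears one hydrogen and a triple bond to N5, N5 carries the positive formal charge, and C1 is a methylene end with the negative formal charge. In `COC(=O)OC[C:3]#[CH:6]`, C3 and C6 are the two ends of a carbon-carbon triple bond: C6 bears one hydrogen, and C3 bears a methylene group whose oxygen leads into a methyl carbonate. The step drawn here, read from left to right, is a 1,3-dipolar cycloaddition of a nitrile ylide to an alkyne. The product, `COC(=O)OC[C:3]1=[CH:6][CH2:1][N:5]=[CH:9]1`, is one neutral molecule with a five-membered ring of C3, C6, C1, N5 and C9. Two bonds are new: C9-C3 joins the ylide's hydrogen-bearing carbon to the substituted end of the alkyne, and C1-C6 joins the methylene end to the alkyne carbon that bears hydrogen. No bond breaks as drawn. The formal charges of N5 and C1 are gone from the product. C3-C6, a triple bond on the left, is a double bond on the right. N5 is joined to C9 by a double bond in the ring, and C3 bears the methylene group with the carbonate.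

Reaction energies are differences between the separate, relaxed molecules of the two sides; only the level of the energy changes: the geometries are those of B3LYP-D3(BJ)/def2-SVP; the comparison is of electronic energies in the gas phase. This step's reaction energy reads -95.3 kcal/mol at B3LYP-D3(BJ)/def2-SVP and -89.6 kcal/mol at B3LYP-D3(BJ)/def2-TZVP; that is a shift of +5.7 kcal/mol. Within the class, over 296 counted steps, the median shift is +5.6 kcal/mol and eight of ten fall between +5.1 kcal/mol and +6.4 kcal/mol; this step, one of those counted, lies inside that span. For a further step of this class, its reaction energy at B3LYP-D3(BJ)/def2-SVP plus 5.6 kcal/mol stands for the one at B3LYP-D3(BJ)/def2-TZVP, allowing 0.8 kcal/mol, that span's farthest reach from its median; it is the shift's spread that the margin measures: how near either level comes to the true value is another matter. This step by the rule: -95.3 kcal/mol plus 5.6 kcal/mol comes to -89.7 kcal/mol; the calculation at B3LYP-D3(BJ)/def2-TZVP has -89.6 kcal/mol; the difference, 0.1 kcal/mol, is inside the margin.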